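I start with the drawing and nothing else. The ring partner is `O=c1o[cH:6][cH:9][cH:7][c:2]1C(F)(F)F`. C2 carries the trifluoromethyl group and sits next to the ring carbonyl carbon. C6 carries a hydrogen and is bonded to the ring oxygen. The other partner is `[CH:4]#[CH:8]` in the hydrogen member and `COB(OC)[C:8]#[CH:4]` in the dimethoxyboryl member. That is the one change, and it sits on C8. So the group stands directly on a reacting atom. I write out the hydrogen member in full: `O=c1o[cH:6][cH:9][cH:7][c:2]1C(F)(F)F.[CH:4]#[CH:8]>>O=C1O[C@H:6]2[CH:9]=[CH:7][C@:2]1(C(F)(F)F)[CH:4]=[CH:8]2`. Two bonds must form, C2-C4 and C6-C8. C7-C9 rises to a double bond, C4-C8 drops from a triple to a double bond, and C2-C7 and C6-C9 drop to single bonds. The dimethoxyboryl member does the same with the group still on C8.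

What would one expect from these structures? The forecaster reasoned that the empty p orbital on boron would polarise the triple bond. It mistakenly expected C4 to turn relatively electron-rich and C8 relatively electron-poor, when that empty orbital in fact makes the far carbon, C4, the electron-poor end. The forecaster also mistook C2 for the more electrophilic end of the ring partner and C6 for the more nucleophilic one, when in this ring the reverse is true. From those premises it argued that the two polarisations would suit each other and allow uneven bond making. It thought that this would bring the barrier down. It assumed that the hydrogen member would get no such help. It reasoned that electropositive boron would push electron density into the triple bond. The forecaster concluded that the dimethoxyboryl member would have the lower barrier. It guessed a size for the gap as well.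

Barriers are counted from the separated molecules; unless something else is named they are given in electronic energy, in the gas phase, at ωB97M-V/def2-TZVP//B3LYP-D3(BJ)/def2-SVP. The blind forecast that the dimethoxyboryl member would have the lower barrier holds: the barrier in electronic energy above the separated molecules at ωB97M-V/def2-TZVP//B3LYP-D3(BJ)/def2-SVP in the gas phase for the hydrogen member, 22.2 kcal/mol, is higher than that for the dimethoxyboryl member, 19.1 kcal/mol. As to the size of the gap, the blind forecast of 2.5 kcal/mol for the gap by which the dimethoxyboryl member would lie below the other, both barriers taken in electronic energy above the separated molecules at ωB97M-V/def2-TZVP//B3LYP-D3(BJ)/def2-SVP in the gas phase, came out 0.6 kcal/mol too small, which counts as a hit. I note the step from one member to the other: the barrier in electronic energy above the separated molecules at ωB97M-V/def2-TZVP//B3LYP-D3(BJ)/def2-SVP in the gas phase of the dimethoxyboryl member lies 3.1 kcal/mol below that of the hydrogen member.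

Now the transition states, one bond at a time. The group stands on C8. The bond to ask about now is C6-C8. I take its distance: C6-C8 at the transition state of the dimethoxyboryl member, 2.24 Å, is longer than that bond at the transition state of the hydrogen member, 2.14 Å. Bond orders are Wiberg bond orders in the IAO basis, at B3LYP-D3(BJ)/def2-SVP. For the progress of this bond, the share of its change in bond order that C6-C8 has made at the transition state of the hydrogen member, 38%, and that at the transition state of the dimethoxyboryl member, 34%, are about the same.

Then comes C2-C4, the new bond at C4, the alkyne carbon that keeps its hydrogen in both members. I take the same two readings. C2-C4 at the transition state of the hydrogen member, 2.30 Å, is longer than that bond at the transition state of the dimethoxyboryl member, 2.13 Å. The share of its change in bond order that C2-C4 has made at the transition state of the dimethoxyboryl member, 40%, is larger than that at the transition state of the hydrogen member, 31%.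

Now I hold each member's two distances side by side. C2-C4 at the transition state of the hydrogen member, 2.30 Å, is longer than C6-C8, 2.14 Å. C2-C4 at the transition state of the dimethoxyboryl member, 2.13 Å, is shorter than C6-C8, 2.24 Å.

Where do the saddle points stand on the path? The transition state is early in both members.

Where does the step end? The reaction energy in electronic energy between the separate, relaxed molecules of the two sides at ωB97M-V/def2-TZVP//B3LYP-D3(BJ)/def2-SVP in the gas phase for the dimethoxyboryl member, -36.5 kcal/mol, is higher than that for the hydrogen member, -40.6 kcal/mol.

Does the C6-C8 distance at the transition state go along with the barrier here?

In this pair the lower barrier in electronic energy above the separated molecules at ωB97M-V/def2-TZVP//B3LYP-D3(BJ)/def2-SVP in the gas phase goes with the longer C6-C8 distance at the transition state.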